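`C[C:7]1=[CH:3][C@@H:1](c2ccncc2)[O:5]1>>C[C:7](/[CH:3]=[CH:1]/c1ccncc1)=[O:5]`

`C[C:7]1=[CH:3][C@H:1](c2ccc(C(F)(F)F)cc2)[O:5]1>>C[C:7](/[CH:3]=[CH:1]/c1ccc(C(F)(F)F)cc1)=[O:5]`

The two reactions drawn here belong to one class: read from left to right, each is a four-electron ring opening of a 2H-oxete.

The single change between the two structures is the aryl group on C1: a pyridine ring in the 4-pyridyl member, a benzene ring carrying a trifluoromethyl group in the 4-(trifluoromethyl)phenyl member. The rest of the connectivity is the same in both.

Each reactant is a four-membered ring of three carbons and one oxygen, with one double bond inside the ring. Walking round it, for both members: C1 is the saturated ring carbon, with one hydrogen and the aryl group; O5 bridges C1 and C7; C7 carries a methyl group and is double-bonded to C3; C3 has one hydrogen and closes back onto C1.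

The bond changes are shared too. O5-C1 breaks, and that opens the ring. O5-C7 rises to a double bond, C3-C1 rises to a double bond, and C7-C3 drops to a single bond.

Note for later: the changed group sits directly on C1, an atom that loses a bond in this reaction. The pyridine nitrogen stands opposite the ring carbon bonded to C1, and the trifluoromethyl group takes that same ring position in the other member.

Each product is an open-chain methyl ketone: C7 is the carbonyl carbon, O5 its oxygen, and the C3-C1 double bond, drawn trans, links it to the aryl group.

Both levels are asked on one set of geometries, optimised at B3LYP-D3(BJ)/def2-SVP; the kind of energy and the medium stay the same throughout: electronic energy, in the gas phase; two barriers that lie 1.0 kcal/mol or less apart count as too close to call; the two barriers have one kind of zero: the reactant at its lowest located minimum.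

At B3LYP-D3(BJ)/def2-SVP the barrier is 19.9 kcal/mol for the 4-pyridyl member and 18.7 kcal/mol for the 4-(trifluoromethyl)phenyl member; between the two lies a gap of 1.2 kcal/mol, the 4-(trifluoromethyl)phenyl member being the lower.

At ωB97M-V/def2-TZVP one finds a barrier of 23.8 kcal/mol for the 4-pyridyl member and of 22.7 kcal/mol for the 4-(trifluoromethyl)phenyl member; the gap is 1.1 kcal/mol, and the lower barrier is the 4-(trifluoromethyl)phenyl member's.

From B3LYP-D3(BJ)/def2-SVP to ωB97M-V/def2-TZVP the 4-pyridyl member's barrier moves by +3.9 kcal/mol and the 4-(trifluoromethyl)phenyl member's by +4.0 kcal/mol; the 4-(trifluoromethyl)phenyl member's barrier less the 4-pyridyl member's makes a gap of -1.2 kcal/mol before the change and of -1.1 kcal/mol after, a move of 0.1 kcal/mol.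

For the 368 pairs counted in this class, which 264 reactions make up, the same change of level moves a barrier by 3.5 kcal/mol in the median and a pair's gap by 0.3 kcal/mol, sizes without sign; eight of ten gaps move by 1.5 kcal/mol or less; where the gap is called at B3LYP-D3(BJ)/def2-SVP, in 296 pairs, the order holds at ωB97M-V/def2-TZVP in 279, turns in none and is too close to call in 17; the count holds this pair too.

Where a further pair of the class comes in, what the gap is at B3LYP-D3(BJ)/def2-SVP serves as the estimate at ωB97M-V/def2-TZVP, and 1.5 kcal/mol is what eight of ten keep within; a barrier by itself moves by 3.5 kcal/mol in the median, at least twice as far as a gap (0.3 kcal/mol); how true either level is lies outside these numbers.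

Worked on this pair: a move of 0.1 kcal/mol, within the 1.5 kcal/mol that eight of ten keep; the 4-(trifluoromethyl)phenyl member has the lower barrier at B3LYP-D3(BJ)/def2-SVP and at ωB97M-V/def2-TZVP alike: the order holds.

How often such an estimate holds was counted on some computed cases of the class; for further cases it may hold less often.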